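In `C=CC[N:1]=[N+:3]=[N-:8].C/[CH:4]=[CH:9]/CO>>C=CC[N:1]1[N:3]=[N:8][C@H:4](C)[C@H:9]1CO`, the bonds that have to be made are N1-C9 and N8-C4. Each joins an end of the azide chain to a carbon of the internal alkene: N1, which carries the allyl group, bonds to C9, the carbon bearing the hydroxymethyl group, and N8, the terminal nitrogen, bonds to C4, the carbon bearing the methyl group. C9-C4 drops to a single bond, and N1-N3 drops to a single bond as well. The carbon-carbon double bond of the allyl group stands unchanged in the product, which holds a ring of five atoms: N1, N3, N8, C4 and C9.

The step drawn here, read from left to right, is a 1,3-dipolar cycloaddition of an azide to an alkene.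

The saddle point and the minima on both sides were optimised at B3LYP-D3(BJ)/def2-SVP, and at the saddle point the reacting atoms form a ring of five atoms. Every other level here is a single point on those structures. How high is the barrier at each level, and how far does each value stand from the one at the level of the optimisation? Unless something else is named, an energy here is an electronic energy at B3LYP-D3(BJ)/def2-SVP in the gas phase and a barrier is counted from the separated molecules.

The step itself carries a 10.8 kcal/mol barrier above the separated molecules, in electronic energy at B3LYP-D3(BJ)/def2-SVP in the gas phase. A first single point on these structures returns a 14.1 kcal/mol barrier above the separated molecules, in electronic energy at M06-2X/6-31G(d)//B3LYP-D3(BJ)/def2-SVP in the gas phase. A second one returns a 15.0 kcal/mol barrier above the separated molecules, in electronic energy at ωB97X-D/def2-SVP//B3LYP-D3(BJ)/def2-SVP in the gas phase. The third, which shares its functional with the second and has another basis set, returns a 16.9 kcal/mol barrier above the separated molecules, in electronic energy at ωB97X-D/6-311+G(d,p)//B3LYP-D3(BJ)/def2-SVP in the gas phase.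

What separates the two sides of the step as a whole? For the optimised structures the calculation finds a reaction energy that comes to -32.8 kcal/mol between the separate, relaxed molecules of the two sides, in electronic energy at B3LYP-D3(BJ)/def2-SVP in the gas phase. The first single point yields a reaction energy that comes to -39.8 kcal/mol between the separate, relaxed molecules of the two sides, in electronic energy at M06-2X/6-31G(d)//B3LYP-D3(BJ)/def2-SVP in the gas phase. The second yields a reaction energy that comes to -39.6 kcal/mol between the separate, relaxed molecules of the two sides, in electronic energy at ωB97X-D/def2-SVP//B3LYP-D3(BJ)/def2-SVP in the gas phase. The third yields a reaction energy that comes to -36.0 kcal/mol between the separate, relaxed molecules of the two sides, in electronic energy at ωB97X-D/6-311+G(d,p)//B3LYP-D3(BJ)/def2-SVP in the gas phase.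

Each barrier can now be set beside that of the level of the optimisation, in the same order of levels. For the first single point, from B3LYP-D3(BJ)/def2-SVP to M06-2X/6-31G(d)//B3LYP-D3(BJ)/def2-SVP the barrier, counted from the separated molecules, rises by 3.3 kcal/mol; both barriers are in electronic energy in the gas phase. For the second, from B3LYP-D3(BJ)/def2-SVP to ωB97X-D/def2-SVP//B3LYP-D3(BJ)/def2-SVP the barrier, counted from the separated molecules, rises by 4.2 kcal/mol; both barriers are in electronic energy in the gas phase. For the third, from B3LYP-D3(BJ)/def2-SVP to ωB97X-D/6-311+G(d,p)//B3LYP-D3(BJ)/def2-SVP the barrier, counted from the separated molecules, rises by 6.1 kcal/mol; both barriers are in electronic energy in the gas phase.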